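Bonds to account for, all in one reaction: `Fc1c(F)c(F)c([C@H:3]2[CH:5]=[CH:8][O:4]2)c(F)c1F>>Fc1c(F)c(F)c(/[CH:3]=[CH:5]/[CH:8]=[O:4])c(F)c1F`. O4-C3 breaks. O4-C8 rises to a double bond, C5-C3 rises to a double bond, and C8-C5 drops to a single bond. So one bond breaks and the other three change order; no bond forms between atoms that were unconnected.

Now the structures, slowly. The reactant is a four-membered ring of three carbons and one oxygen, with a carbon-carbon double bond in it. C3 is the saturated ring carbon: it carries a hydrogen, the aryl group, O4 and C5, and it is the one stereocentre in the molecule. C5 and C8 are the two alkene carbons, each with its hydrogen. C8 is also bonded to O4, so O4 links C3 and C8 as a ring ether oxygen. The aryl group is a benzene ring with fluorine on all five free positions. None of its bonds changes, and it stays attached to C3 through the whole step. Neither side carries a formal charge.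

Read across to the product: an open chain running from C3 through C5 and C8 to O4. C8 is now an aldehyde carbon, doubly bonded to O4 and still carrying its hydrogen. C3 and C5 are joined by a double bond, with the aryl group on C3 and C8 on C5 standing trans across it. The product has no stereocentre. Reactant and product are isomers: same atoms, same hydrogens, different connections.

Two curved arrows draw the change: one takes the pair of O4-C3 into C5-C3, the other takes the pi pair of C8-C5 into O4-C8.

How high is the barrier to this opening?

Energies are electronic, at B3LYP-D3(BJ)/def2-SVP; the barrier is counted from the minimum at the reactant end of the path; each number in a solvent rests on single points at the gas-phase geometries and is set against the gas phase; 0.5 kcal/mol or less counts as about the same. For the opening of the ring, the calculation finds a barrier of 18.6 kcal/mol in the gas phase. With the conductor-like model, acetonitrile lowers the barrier by 1.3 kcal/mol; toluene lowers it by 0.7 kcal/mol. With SMD, acetonitrile lowers the barrier by 0.9 kcal/mol; toluene lowers it by 0.4 kcal/mol: the second counts as about the same as in the gas phase. The conductor-like model and SMD lie within 0.5 kcal/mol of each other in the barrier, for each solvent. The charges are IAO charges. The labelled atoms are C3, C5, C8 and O4, the ring atoms of the reactant as drawn, and at them O4-C3 breaks, O4-C8 and C5-C3 rise to double bonds, and C8-C5 drops to a single bond. Signs aside, the labelled atoms bear 0.11 e more charge at the transition state than at the reactant end of the path. Take 100 steps computed alike whose labelled atoms bear over 0.10 e more charge, signs aside, at the transition state: acetonitrile in the conductor-like model lowers the barrier in 64 of them, leaves it about the same in 20 and raises it in 16; this step is among the 64 with the lower barrier; in SMD acetonitrile lowers this step's barrier.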